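In `C=[CH2:2].C[N:1](O)[C:9](N)=O>>C=[CH:2][N:1](C)O.N[CH:9]=O`, C9-H2 and N1-C2 are the bonds to be made, C2-H2 and N1-C9 the bonds to be broken. In this step, as in every member of its class, a carbon-hydrogen bond forms, a carbon-nitrogen bond forms, a carbon-hydrogen bond breaks and a carbon-nitrogen bond breaks; the members are steps that start from two molecules, all from a public data set and recomputed here. Membership goes by the changing bonds and by which of them share an atom, not by what else the molecules bear; the largest member has 9 non-hydrogen atoms. One reacting molecule, `C=[CH2:2]`, is ethene: C2 is one of its two carbons, joined by the double bond to a methylene end and carrying H2 and one further hydrogen. The other, `C[N:1](O)[C:9](N)=O`, is a urea with two differently substituted nitrogens. N1 carries a methyl group and a hydroxyl group in addition to C9. C9 is the carbonyl carbon, holding the carbonyl oxygen, N1 and an amino group that bears two hydrogens. At the saddle point C2, H2, C9 and N1 are the reacting atoms, in a ring of four atoms. The new bond N1-C2 stands in `C=[CH:2][N:1](C)O`, where C2 now bears N1 in place of H2; the new bond C9-H2 stands in `N[CH:9]=O`, formamide, where C9 now bears the former H2 in place of N1. Both barriers are electronic energies in the gas phase, counted from the separated molecules, on geometries from B3LYP-D3(BJ)/def2-SVP. The barrier of this step: 77.0 kcal/mol at B3LYP-D3(BJ)/def2-SVP; 84.9 kcal/mol at ωB97M-V/def2-TZVP; the move, +7.9 kcal/mol. The class's own record, 60 steps computed alike: a median move of +6.6 kcal/mol, eight of ten from +4.9 kcal/mol to +11.8 kcal/mol: this step lies inside that span. The barrier at ωB97M-V/def2-TZVP of a next step computed alike is estimated by its barrier at B3LYP-D3(BJ)/def2-SVP with the class's median added, give or take 5.2 kcal/mol: eight of ten or more of the counted steps lay inside. With nothing added this step's barriers at B3LYP-D3(BJ)/def2-SVP and at ωB97M-V/def2-TZVP lie 7.9 kcal/mol apart; once the median is added the distance is 1.3 kcal/mol (the sum: 83.6 kcal/mol): within the allowance. This step is itself among the 60 steps counted.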